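On seeing the two structures, the forecaster thought that a thermal closure of two double bonds to a four-membered ring would be electronically unfavourable. Which two structures are these? Partner A is `C/[N:3]=[CH:6]\O`, which bears N3 and C6, and partner B is `[O:9]=[C:7](O)O`, which bears C7 and O9. Read them off with me. N3 carries a methyl group and a double bond to C6, and C6 carries a hydroxyl group. C7 carries two hydroxyl groups and a double bond to O9. In this step C6-C7 and N3-O9 form, while C6-N3 and C7-O9 each drop to a single bond, so you end with a ring of four atoms: N3, O9, C7 and C6.

Now put yourself in the forecaster's place. What do you do with the substituents? The forecaster mistakenly reasoned that the hydroxyl group on C6 would make that carbon the electron-rich end of its double bond, when that end is in fact N3. It reasoned that C7 would be an electrophilic carbonyl carbon. On the forecaster's view of C6, that pairing should bring C6 and C7 close at the transition state, with C6-C7 the more advanced contact. And the other contact? On the same view, the forecaster judged that N3 would be a weak nucleophile once the carbon had committed. It expected O9 to become anionic only gradually, and it expected N3-O9 to stay the looser contact.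

What about the position of the saddle point? The forecaster reasoned that a weak nitrogen-oxygen single bond would leave the ring product with scant stabilisation. It reasoned that a forbidden closure would need distortion before the new bonds paid anything back. It therefore expected a late transition state that would look like the ring. And the height? The forecaster thought that contacts among the hydroxyl groups would ease the barrier. It expected the penalty of the forbidden closure to remain, and it guessed a figure for the barrier from those two thoughts.

Now you turn to the calculation. Energies are given in electronic energy at ωB97M-V/def2-TZVP//B3LYP-D3(BJ)/def2-SVP in the gas phase, unless something else is named, and a barrier is counted from the separated molecules. How does the climb divide between the partners? The electronic distortion energy of partner B at B3LYP-D3(BJ)/def2-SVP in the gas phase, 42.4 kcal/mol, is larger than that of partner A, 26.5 kcal/mol. The 26.5 kcal/mol of electronic energy to distort partner A, the 42.4 kcal/mol of electronic energy to distort partner B and the electronic interaction energy of 18.7 kcal/mol between them add up to the barrier of 87.6 kcal/mol in electronic energy above the separated molecules at B3LYP-D3(BJ)/def2-SVP in the gas phase. The barrier to carry away from this case is a barrier of 91.7 kcal/mol in electronic energy above the separated molecules at ωB97M-V/def2-TZVP//B3LYP-D3(BJ)/def2-SVP in the gas phase. The blind forecast of 43.0 kcal/mol for the barrier in electronic energy above the separated molecules at ωB97M-V/def2-TZVP//B3LYP-D3(BJ)/def2-SVP in the gas phase was 48.7 kcal/mol too low.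

Next comes the geometry. How far apart are C6 and C7 at the saddle point? The optimised structure has a C6-C7 distance of 1.73 Å at the transition state, against a C6-C7 distance of 1.54 Å at the product end of the path. The blind forecast of 1.90 Å for C6-C7 at the transition state was 0.17 Å too long. And at the oxygen end of the ring? Here you read an N3-O9 distance of 2.10 Å, against an N3-O9 distance of 1.48 Å at the product end of the path. The blind forecast of 2.05 Å for N3-O9 at the transition state was 0.05 Å too short, which counts as a hit.

Last, the look of the saddle point. The charges are IAO charges and the bond orders are of Wiberg's kind, in the IAO basis, at B3LYP-D3(BJ)/def2-SVP. The two new bonds stand at a C6-C7 bond order of 0.60 at the transition state and an N3-O9 bond order of 0.35. The two bonds drawn double in the partners stand at a C6-N3 bond order of 1.19 and a C7-O9 bond order of 1.20. How far have the new bonds come? C6-C7 has made 66% of its change in bond order, and N3-O9 has made 38% of its change in bond order. Along the path the bonds change in one stage, with a synchronicity of 0.73 at the transition state. On average the two forming bonds stand at 52% of their change in bond order at the transition state. The blind forecast that the transition state would be late does not hold: the saddle point is central.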